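`c1cc([C@H:2]([CH:3]=[CH2:4])[S:9][C:7]#[N:1])co1`

Look at C2 first: it carries a furan ring, a vinyl group made of C3 and C4, and S9 of a thiocyanate group, whose C7 ends in nitrogen N1. C4 is a bare methylene end, and N1 has nothing on it but C7.

The step as drawn: `c1cc([C@H:2]([CH:3]=[CH2:4])[S:9][C:7]#[N:1])co1>>c1cc(/[CH:2]=[CH:3]/[CH2:4][N:1]=[C:7]=[S:9])co1`

The step drawn here, read from left to right, is a [3,3]-sigmatropic rearrangement of an allylic cyanate or thiocyanate to an isocyanate or isothiocyanate. S9-C2 breaks and N1-C4 forms. C3-C4 drops to a single bond, while C2-C3 rises to a double bond. C7-S9 rises to a double bond, and N1-C7 drops to a double bond. At the transition state the reacting atoms form a ring of six atoms.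

What should the structures alone suggest? The forecaster reasoned that carbon-nitrogen bonding to a saturated carbon is stronger than carbon-sulfur bonding. It argued that the cumulated isothiocyanate unit gains from delocalization. The C2-C3 double bond should also conjugate with the furan ring. The forecaster concluded that the product should be the more stable isomer. For the climb, the forecaster reasoned that S9-C2 is long and weak. It also expected the linear thiocyanate to accommodate the cyclic transition state easily. The furan ring should stabilize partial positive character at C2 as sulfur departs.

Now the actual height. The level is ωB97M-V/def2-TZVP//B3LYP-D3(BJ)/def2-SVP in the gas phase, the energies are given in electronic energy and a barrier is counted from the reactant at its lowest located minimum, unless something else is named. The calculation finds a 22.0 kcal/mol barrier at ωB97M-V/def2-TZVP//B3LYP-D3(BJ)/def2-SVP in the gas phase, in electronic energy, above the reactant at its lowest located minimum. The blind forecast of 22.0 kcal/mol for the barrier in electronic energy above the reactant at its lowest located minimum at ωB97M-V/def2-TZVP//B3LYP-D3(BJ)/def2-SVP in the gas phase is exactly the calculated value and counts as a hit.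

Next, the same saddle point in other kinds of energy, one rung at a time. The first rung is a 21.8 kcal/mol barrier at ωB97M-V/def2-TZVP//B3LYP-D3(BJ)/def2-SVP in the gas phase, in electronic energy with zero-point energy, above the reactant at its lowest located minimum. Then comes a 21.3 kcal/mol barrier at ωB97M-V/def2-TZVP//B3LYP-D3(BJ)/def2-SVP in the gas phase, in enthalpy, above the reactant at its lowest located minimum. The rung after that is a 22.7 kcal/mol barrier at ωB97M-V/def2-TZVP//B3LYP-D3(BJ)/def2-SVP in the gas phase, in free energy (harmonic, 1 atm), above the reactant at its lowest located minimum. The low modes get their own treatment in a 22.4 kcal/mol barrier at ωB97M-V/def2-TZVP//B3LYP-D3(BJ)/def2-SVP in the gas phase, in free energy (low modes after Grimme, 1 atm), above the reactant at its lowest located minimum.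

The standard state is the reference pressure or concentration to which a free energy is tied: a fixed pressure for a gas, a fixed molarity for a dissolved species. The other reference gives a 22.7 kcal/mol barrier at ωB97M-V/def2-TZVP//B3LYP-D3(BJ)/def2-SVP in the gas phase, in free energy (harmonic, 1 M), above the reactant at its lowest located minimum and a 22.4 kcal/mol barrier at ωB97M-V/def2-TZVP//B3LYP-D3(BJ)/def2-SVP in the gas phase, in free energy (low modes after Grimme, 1 M), above the reactant at its lowest located minimum.

Where does the count start? So far it has started from the reactant at its lowest located minimum. The end of the path has a minimum of its own, and that zero yields a 21.8 kcal/mol barrier at ωB97M-V/def2-TZVP//B3LYP-D3(BJ)/def2-SVP in the gas phase, in electronic energy, above the minimum at the reactant end of the path.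

Last, where the step leads. The path ends on a -7.8 kcal/mol reaction energy at ωB97M-V/def2-TZVP//B3LYP-D3(BJ)/def2-SVP in the gas phase, in electronic energy, between the minima at the two ends of the path. The step also shows a -16.7 kcal/mol reaction energy at B3LYP-D3(BJ)/def2-SVP in the gas phase, in electronic energy, between the minima at the two ends of the path. The calculation closes with a -7.7 kcal/mol reaction energy at ωB97M-V/def2-TZVP//B3LYP-D3(BJ)/def2-SVP in the gas phase, in electronic energy, between the reactant and the product, each at its lowest located minimum. The blind forecast of -14.0 kcal/mol for the reaction energy in electronic energy between the reactant and the product, each at its lowest located minimum at ωB97M-V/def2-TZVP//B3LYP-D3(BJ)/def2-SVP in the gas phase lies 6.3 kcal/mol under the calculated value.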